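`C[CH:7]1[O:6][C:9](=O)[CH2:8]1`

The bonds to be made and broken lie among the labelled atoms C7, C8, C9 and O6 of `C[CH:7]1[O:6][C:9](=O)[CH2:8]1>>C[CH:7]=[CH2:8].O=[C:9]=[O:6]`. In this step a carbon-carbon bond breaks, a carbon-oxygen bond breaks, a carbon-carbon single bond becomes a double bond and a carbon-oxygen single bond becomes a double bond; the steps of its class, steps that start from one molecule, taken from two public data sets and computed anew, all share this pattern of bonds between the same elements. For the class it counts which bonds change and which of them share an atom, nothing else in the molecule; no member has more than 9 non-hydrogen atoms. The reactant is a lactone with a ring of four atoms: the ring oxygen O6 is bonded to the carbonyl carbon C9, C9 to the methylene carbon C8, C8 to C7, and C7 back to O6. C7 carries a methyl group and one hydrogen, C8 carries two hydrogens, and C9 carries an exocyclic carbonyl oxygen. The step reaches all four bonds of this ring. C8-C9 and C7-O6, two ring bonds that share no atom, break. C7-C8 rises to a double bond, and C9-O6 rises to a double bond. Each of the four labelled atoms thus stands in two of the changing bonds. One molecule gives two: propene, in which C7 keeps its methyl group and has a new double bond to the terminal methylene carbon C8, and carbon dioxide, in which C9 bears two double bonds to oxygen, one of them to O6. On geometries from B3LYP-D3(BJ)/def2-SVP throughout: electronic energies in the gas phase, with barriers from the minimum at the reactant end of the path. Between M06-2X/def2-TZVP and ωB97M-V/def2-TZVP this step's barrier moves by -1.0 kcal/mol: from 42.3 kcal/mol to 41.3 kcal/mol. The 99 steps of its class computed alike show -0.9 kcal/mol in the median for that change, eight of ten between -1.5 kcal/mol and +0.7 kcal/mol: this step lies inside that span. Here the allowance outweighs the class's median move, -0.9 kcal/mol; the barrier at ωB97M-V/def2-TZVP of a next step computed alike is estimated by its barrier at M06-2X/def2-TZVP with the class's median added, give or take 1.6 kcal/mol: eight of ten or more of the counted steps lay inside. This step's own barriers, 42.3 kcal/mol at M06-2X/def2-TZVP and 41.3 kcal/mol at ωB97M-V/def2-TZVP, differ by 1.0 kcal/mol; with the median added the sum reads 41.4 kcal/mol and misses by 0.1 kcal/mol: within the allowance. The 99 steps counted include this step.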